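Start with the drawing. `O=c1o[cH:2][cH:9][cH:5][c:8]1F` is a ring of six atoms with a carbonyl carbon and a ring oxygen in it. Fluorine sits on C8, next to the carbonyl carbon, and the ring oxygen sits on C2. The partner is an alkyne, either `C#CB(OC)OC` or plain `C#C`. The whole step for the dimethoxyboryl member is drawn as `O=c1o[cH:2][cH:9][cH:5][c:8]1F.COB(OC)[C:1]#[CH:7]>>COB(OC)[C:1]1=[CH:7][C@@H:2]2OC(=O)[C@@:8]1(F)[CH:5]=[CH:9]2`. C8-C1 forms and C2-C7 forms. On the product side C5-C9 rises to a double bond, while C8-C5 and C9-C2 drop to single bonds and C1-C7 drops from a triple to a double bond.

The one change sits right on a reacting atom: C1 takes on a new bond in both members, and it carries either hydrogen or the dimethoxyboryl group. Its new neighbour is C8, the carbon bearing fluorine. C7 carries hydrogen in both members. What does the group on C1 do to the barrier, and to each new bond at the transition state?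

The forecaster pictured the ring as the diene across C2 and C8 and the alkyne as the dienophile. It thought the plain alkyne would be a poor partner with weak overlap. The forecaster reasoned that the empty p orbital on boron would conjugate with the triple bond and pull down its lowest empty orbital. It also reasoned that boron would polarize the alkyne, but mistook C7 for the nucleophilic end (a π acceptor on C1 makes C7 the electrophilic one), and on that premise it expected C7 to pair with C2 as the electrophilic end of the diene. A weak donation from fluorine lone pairs into boron might help further. The forecaster judged that this electronic activation would outweigh the cost of bringing the group up to C8. It expected the dimethoxyboryl member to have the lower barrier, and it guessed a size for the gap.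

Unless something else is named, an energy here is an electronic energy at ωB97M-V/def2-TZVP on geometries from B3LYP-D3(BJ)/def2-SVP in the gas phase, and a barrier is counted from the separated molecules. On the ordering of the two members, the blind forecast that the dimethoxyboryl member would have the lower barrier holds: the barrier in electronic energy above the separated molecules at ωB97M-V/def2-TZVP//B3LYP-D3(BJ)/def2-SVP in the gas phase for the hydrogen member, 21.3 kcal/mol, is higher than that for the dimethoxyboryl member, 18.2 kcal/mol. The blind forecast of 3.5 kcal/mol for the gap by which the dimethoxyboryl member would lie below the other, both barriers taken in electronic energy above the separated molecules at ωB97M-V/def2-TZVP//B3LYP-D3(BJ)/def2-SVP in the gas phase, came out 0.4 kcal/mol too large, which counts as a hit. Going from one member to the other, the barrier in electronic energy above the separated molecules at ωB97M-V/def2-TZVP//B3LYP-D3(BJ)/def2-SVP in the gas phase of the dimethoxyboryl member lies 3.1 kcal/mol below that of the hydrogen member.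

Now the transition states, bond by bond. Bond orders are Wiberg bond orders in the IAO basis, at B3LYP-D3(BJ)/def2-SVP. The group sits on C1. The bond to look at then is C8-C1. In distance, C8-C1 at the transition state of the hydrogen member, 2.24 Å, is shorter than that bond at the transition state of the dimethoxyboryl member, 2.51 Å. In bond order, the share of its change in bond order that C8-C1 has made at the transition state of the dimethoxyboryl member, 23%, is smaller than that at the transition state of the hydrogen member, 31%.

The other new bond is C2-C7, at the alkyne carbon that carries hydrogen in both members. In distance, C2-C7 at the transition state of the hydrogen member, 2.19 Å, is longer than that bond at the transition state of the dimethoxyboryl member, 1.98 Å. For its bond order, the share of its change in bond order that C2-C7 has made at the transition state of the dimethoxyboryl member, 47%, is larger than that at the transition state of the hydrogen member, 36%.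

Now each member alone. At the transition state of the hydrogen member, C2-C7 and C8-C1 are about equally far along, and in distance C2-C7 at the transition state of the hydrogen member, 2.19 Å, is shorter than C8-C1, 2.24 Å. At the transition state of the dimethoxyboryl member, C2-C7 is further along than C8-C1, and in distance C8-C1 at the transition state of the dimethoxyboryl member, 2.51 Å, is longer than C2-C7, 1.98 Å. As for the place of the saddle point on the path, the transition state is early in both members.

Where the step ends: the products are `COB(OC)C1=C[C@H]2C=C[C@]1(F)C(=O)O2` for the dimethoxyboryl member and `O=C1O[C@H]2C=C[C@]1(F)C=C2` for the hydrogen member. Comparing the two ends of the path, the reaction energy in electronic energy between the separate, relaxed molecules of the two sides at ωB97M-V/def2-TZVP//B3LYP-D3(BJ)/def2-SVP in the gas phase for the dimethoxyboryl member, -36.8 kcal/mol, is higher than that for the hydrogen member, -40.9 kcal/mol.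

And the C2-C7 distance at the transition state: does it go along with the barrier?

In this pair the lower barrier in electronic energy above the separated molecules at ωB97M-V/def2-TZVP//B3LYP-D3(BJ)/def2-SVP in the gas phase goes with the shorter C2-C7 distance at the transition state.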